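Every bond stays in place through this step, the rings keep their substituents, and the drawing of the start serves equally for the end. The first example is `[cH:3]1ccc([c:1]([c:7]1-[c:9]1[n:2](nn[n:6]1)[CH2:5]c1cccnc1)[Cl:8])C(F)(F)F`, molecule A, in which a benzene ring carrying a trifluoromethyl group and a chlorine atom is bonded through C7 to C9 of a tetrazole ring, and a methylene carbon links that ring to a pyridine ring. The second example is `c1[cH:11][c:12](-[c:18]2[n:13]c(-c3ccccc3)nc(N)[c:17]2[CH2:15]N)[c:16]([Cl:10])cc1`, molecule B, in which a chlorine-bearing benzene ring is bonded through C12 to C18 of a pyrimidine ring that also carries a phenyl group, an amino group and an aminomethyl group. In each the step is the passage of two linked aromatic rings through one plane. At both axes a benzene ring meets a nitrogen-containing aromatic ring, and the four flanking ring atoms of each axis carry the same set of neighbours. The neural network potential OrbMol v2 provided energies and geometries. Apart from the trifluoromethyl group of molecule A, the differences lie in the ring opposite the benzene and include five ring atoms in the first case against six in the second, a ring nitrogen holding the methylene carbon in the first against a ring carbon in the second, and a pyridine ring on that carbon in the first against an amino group in the second.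

Around C9-C7 of molecule A, C1 bears a chlorine, C3 bears a hydrogen, N2 bears a methylene carbon and N6 is bare. Going through the plane brings N2 of molecule A past C3 and N6 past C1. The passage has two edges to inspect, one with the methylene carbon and one with the chlorine. The twist about C9-C7 of molecule A goes from about 65° in the form it leaves to 0° at the transition state and to about 75° in the form it reaches. At the transition state the torsion N2-C9-C7-C1 of molecule A comes to 180°. On the edge where N2 of molecule A faces C3, the closest contact at the transition state is H5···H3 at 1.97 Å. At the transition state, where N6 of molecule A meets C1, N6···Cl8 is down to 2.85 Å. The axis itself is read from one angle and one bond. At the saddle point the angle N2-C9-C7 of molecule A comes to 127°; it is 125° in the form it leaves and 123° in the form it reaches. C9-C7 of molecule A reads 1.48 Å in the transition state, against 1.47 Å in the form it leaves and 1.47 Å in the form it reaches. The potential imitates ωB97M-V in def2-TZVPD.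

Around C18-C12 of molecule B, N13 is bare, C17 bears a methylene carbon, C11 bears a hydrogen and C16 bears a chlorine. Going through the plane brings C17 of molecule B past C11 and N13 past C16. The same pair of edges applies here, with the methylene carbon now on a six-membered ring. In the form it leaves the twist about C18-C12 of molecule B is about 65°, at the transition state 11°, in the form it reaches about 80°. At the saddle point the torsion angle C17-C18-C12-C16 of molecule B comes to 169°. On the edge where C17 of molecule B faces C11, the closest contact at the saddle point is H15···H11 at 1.79 Å. Where N13 of molecule B passes C16, the nearest approach is N13···Cl10 at 2.81 Å. At the transition state C18-C12 of molecule B comes to 1.51 Å; it is 1.49 Å in the form it leaves and 1.49 Å in the form it reaches. The angle C18-C12-C11 of molecule B goes from 119° in the form it leaves to 121° at the transition state and to 120° in the form it reaches.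

Counting starts at the starting form, in gas-phase electronic energy. The step demands a climb of 10.7 kcal/mol to the saddle point for molecule A, while the other compound presents a saddle point 15.7 kcal/mol above the start for molecule B. One starting conformer of each molecule was followed. End minus start of molecule A is 0.9 kcal/mol, too little to call one the lower. A single way over the top was computed per molecule, and more may exist. Counted from the start, the final form of molecule B is 1.5 kcal/mol higher, which leaves 14.2 kcal/mol for the reverse step of molecule B. The barrier of molecule B is 5.0 kcal/mol higher than that of molecule A. The two ascents carry the same flanking pairs through the plane, on rings of different size and with different groups on the methylene carbon. These are different molecules, so a gap in barrier need not come from the axis alone.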